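Which groups sit on and next to the reacting atoms? The drawing holds the answer: `CCC(=O)[N-:4][N+:5](C)=[CH2:2].FC(F)(F)C[C:3]#[CH:6]>>CCC(=O)[N:4]1[N:5](C)[CH2:2][CH:6]=[C:3]1CC(F)(F)F`.

The step drawn here, read from left to right, is a 1,3-dipolar cycloaddition of an azomethine imine to an alkyne.

What does the azomethine imine carry at its reacting atoms? In `CCC(=O)[N-:4][N+:5](C)=[CH2:2]`, N4 bears the formal negative charge and a propanoyl group, bonded through its carbonyl carbon. N4 is also bonded to N5, which bears the formal positive charge and a methyl group. C2 is a methylene end, doubly bonded to N5.

What does the alkyne carry? In `FC(F)(F)C[C:3]#[CH:6]`, a triple bond joins C3 and C6. C6 is the terminal carbon and bears one hydrogen. C3 bears a methylene group, and this methylene carries a trifluoromethyl group, which makes up a trifluoroethyl side chain.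

Which bonds change? Two bonds form: C2-C6, between the methylene end and the terminal alkyne carbon, and N4-C3, between the nitrogen that bears the propanoyl group and the alkyne carbon that bears the side chain. C2-N5 drops to a single bond. C6-C3, a triple bond in the alkyne, drops to a double bond.

What is new in `CCC(=O)[N:4]1[N:5](C)[CH2:2][CH:6]=[C:3]1CC(F)(F)F`? A five-membered ring now holds both nitrogens and the three carbons C2, C6 and C3, and both nitrogens are formally neutral. C3 now bears N4 beside its side chain, and C6 bears C2 beside its hydrogen.

Both barriers are electronic energies in the gas phase, counted from the separated molecules, on geometries from B3LYP-D3(BJ)/def2-SVP. 14.8 kcal/mol at B3LYP/def2-SVP, 7.0 kcal/mol at B3LYP-D3(BJ)/def2-SVP: this step's barrier moves by -7.8 kcal/mol between the two. The median move among 392 steps of its class computed alike is -8.6 kcal/mol; between -10.1 kcal/mol and -7.3 kcal/mol fall eight of ten moves: this step lies inside that span. The barrier at B3LYP-D3(BJ)/def2-SVP of a next step computed alike is estimated by its barrier at B3LYP/def2-SVP with the class's median added, give or take 1.5 kcal/mol: the sum lay that near in eight of ten or more of the steps counted. Left as it stands, this step's 14.8 kcal/mol at B3LYP/def2-SVP lies 7.8 kcal/mol from its barrier at B3LYP-D3(BJ)/def2-SVP; the median puts the sum at 6.2 kcal/mol, a distance of 0.8 kcal/mol: within the allowance. This step is itself among the 392 steps counted.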